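`[NH:9]=[CH2:4].N#C[C:2](=O)[OH:8]`

N9-C2 has to form, C4-O8 has to form and C2-O8 has to break in `[NH:9]=[CH2:4].N#C[C:2](=O)[OH:8]>>N#C[C:2](=O)[NH:9][CH2:4][OH:8]`. A carbon-nitrogen bond forms, a carbon-oxygen bond forms, a carbon-oxygen bond breaks and a carbon-nitrogen double bond becomes a single bond: this step and the other members of its class, steps that start from two molecules, taken from a public data set and computed anew, share this pattern of bonds. Membership goes by the changing bonds and by which of them share an atom, not by what else the molecules bear; the largest member has 10 non-hydrogen atoms.

One partner is an imine. Its carbon C4 carries two hydrogens, its nitrogen N9 carries one, and a double bond joins the two atoms; no other group stands on either. The other partner is a carboxylic acid. Its carboxyl carbon C2 carries a cyano group, a doubly bonded oxygen and the hydroxyl oxygen O8, and O8 carries one hydrogen. Both molecules are drawn neutral, and neither contains a ring. Each partner brings two reacting atoms: the imine brings N9 and C4, joined to each other, and the acid brings C2 and O8, joined to each other. The nitrogen of the imine pairs with the carboxyl carbon and the carbon of the imine with the hydroxyl oxygen, which closes a ring of four atoms through N9, C2, O8 and C4 at the saddle point. In the same step C4-N9 drops to a single bond. The product `N#C[C:2](=O)[NH:9][CH2:4][OH:8]` is new in its amide link and its hydroxymethyl end: C2 now bears N9 where it bore O8, N9 bears C2 and C4, and C4 bears O8 beside N9.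

In this class two molecules meet at the saddle point; its barriers here are measured from the separated molecules, at B3LYP-D3(BJ)/def2-SVP, on that level's own geometries and harmonic frequencies, each gas ideal at 1 atm, 298.15 K. Zero-point energy, thermal enthalpy and entropy all change on the way up; the first two changes, and minus the temperature times the third, make the electronic barrier a free energy of activation. This step has an electronic barrier of 41.2 kcal/mol; in free energy it stands at 54.1 kcal/mol: a correction of +12.9 kcal/mol. At the saddle point the two partners travel and tumble as one body; the free motion that is lost shows in the entropy term, +12.7 kcal/mol by itself. 65 steps counted for the class: a median correction of +12.3 kcal/mol, four in five between +10.7 kcal/mol and +14.0 kcal/mol; this step's correction lies inside that range. On a further step of the class add 12.3 kcal/mol to the electronic barrier and keep a margin of 1.7 kcal/mol: that held in at least four of five counted steps. This step's own sum, 53.5 kcal/mol, misses the computed 54.1 kcal/mol by 0.6 kcal/mol: inside the margin.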